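`CC1(C)Cc2noc(Cc3ccc(C(N)=O)cc3)c2[C:1](=[O:5])C1.[RuH:4]<-1<-2<-3<-4<-56(<-[cH]7[cH]5[cH]4[cH]3[cH]1[cH]72)<-[NH:6](CC[O]6)C`

The organic partner is a ketone, C1 double-bonded to O5, with C1 in a six-membered carbocycle and bonded directly to a fused isoxazole, which also carries a benzyl group ending in a primary amide. Here it meets a ruthenium hydride complex: `CC1(C)Cc2noc(Cc3ccc(C(N)=O)cc3)c2[C:1](=[O:5])C1.[RuH:4]<-1<-2<-3<-4<-56(<-[cH]7[cH]5[cH]4[cH]3[cH]1[cH]72)<-[NH:6](CC[O]6)C>>CC1(C)Cc2noc(Cc3ccc(C(N)=O)cc3)c2[C@@H:1]([OH:5])C1.[Ru:4]<-1<-2<-3<-4<-56(<-[cH]7[cH]5[cH]1[cH]4[cH]3[cH]72)[N:6](C)CC[O]6`.

A neural network potential named OrbMol v2 produced energies and structures. On the metal side, Ru4 carries the hydride H4 and N6, and N6 holds H6 and a methyl group and belongs to a five-membered chelate ring. The ligands of Ru4 at the start include benzene and an amino alkoxide. The drawing shows a transfer of two hydrogens, one from ruthenium and one from nitrogen, to a carbonyl group. As the drawing has it, C1-H4 and O5-H6 form, and Ru4-H4 and N6-H6 break. The two molecules lie together as a single complex at the start and at the end. The aromatic ring on C1 points away from the ring ligand of Ru4, and the opposite arrangement was not computed.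

The forecaster was given the structures, the type of step, the method and a remark on the start, and no number. The forecaster reasoned that the benzene ring and the amino alkoxide made the metal electron-rich and H4 a good hydride donor. It judged H6 moderately acidic and expected its hydrogen bond to O5 to hold and polarise the ketone, while the strongly donating alkoxide arm helped the metal tolerate losing the hydride, all pointing to an early, fairly low saddle point. Against this, it reasoned that the ketone was only moderately electrophilic and that C1 lost its conjugation with the electron-rich isoxazole on reduction, which raised the barrier a little. It saw little hindrance from the remote gem-dimethyl group or from the aromatic ring on C1, and it allowed for an attractive contact between the arene hydrogens and the ketone region. It expected hydride transfer to lead and proton transfer to lag, with H6 still largely on N6, C1-H4 still long and Ru4-H4 only modestly stretched. For the overall energy, it reasoned that the new carbon-hydrogen and oxygen-hydrogen bonds roughly paid for the metal hydride, the nitrogen-hydrogen bond and the carbonyl pi bond. It counted nitrogen donation to the metal and a hydrogen bond from the new alcohol to the amido nitrogen as gains, set the lost conjugation against them, and committed to a slightly uphill, nearly thermoneutral step.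

OrbMol v2 approximates ωB97M-V/def2-TZVPD, and a small network taught at that level on like steps corrected the electronic energies. Electronic energies hold no zero-point energy, and a hydrogen moves in this step. Counting starts at the first minimum, in gas-phase electronic energy. The path climbs to a saddle point 16.7 kcal/mol above the start. Just one starting conformer and arrangement of the partners was followed. The guess of 9.0 kcal/mol for the barrier was 7.7 kcal/mol too low. The step ends 4.4 kcal/mol above its start, which gives a return barrier of 12.3 kcal/mol. The guess for end minus start, 2.0 kcal/mol, came out 2.4 kcal/mol too low.

Now the geometry. At the saddle point C1-H4 stands at 1.20 Å, and Ru4-H4 is 1.94 Å in the transition structure. The guess for C1-H4 at the saddle point, 1.55 Å, proved 0.35 Å too long. On Ru4-H4 in the transition state the forecaster named 1.72 Å, which is 0.22 Å too short. At the saddle point N6-H6 stands at 1.16 Å, and O5-H6 is 1.36 Å at the transition state. At the transition state the hydride lies nearer to carbon than to the metal but still bridges both, and the proton is on the move. O5-C1 reads 1.34 Å at the transition state, and Ru4-N6 is 2.10 Å at the saddle. The angle Ru4-H4-C1 is 148° at the transition state, and the angle N6-H6-O5 measures 169° at the saddle point. No bond lengths are given for the start and the end, as too few were checked. The path runs through to the alcohol, and it is less sure that no ion pair, with the hydride alone moved, lies on the way behind a saddle point of its own.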